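Which bonds have to be made and broken in this step? Read them off the labels in the drawing: `CC(=O)OC[C:5]1=[C:6](C(F)(F)F)[CH2:1][S:3](=O)(=O)[CH2:2]1>>CC(=O)OC[C:5]([C:6](C(F)(F)F)=[CH2:1])=[CH2:2].O=[S:3]=O`. On the left you have the reactant `CC(=O)OCC1=C(C(F)(F)F)CS(=O)(=O)C1`; on the right stand the diene `C=C(COC(C)=O)C(=C)C(F)(F)F` and sulfur dioxide `O=S=O`. The step drawn here, read from left to right, is a cheletropic loss of sulfur dioxide from a 3-sulfolene to a diene.

Let us take it bond by bond. The reactant is a five-membered ring of four carbons and one sulfur. Start at S3 and walk round: C1, C6, C5, C2, and back to S3. What holds the sulfur in that ring? Two bonds, C1-S3 and C2-S3, and in this step both of them break. Does any pair of atoms become joined that was unjoined on the left? No: every carbon-carbon connection in the diene is already there in the reactant, and what changes among the carbons is the bond order. C5 and C6 start out joined by the double bond of the ring, and C5-C6 drops to a single bond. C1-C6 rises to a double bond, and C5-C2 rises to a double bond. The chain C1, C6, C5, C2 is then a diene with a double bond at each end.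

Now, what sits on these atoms? C1 and C2 are both methylene carbons, each with two hydrogens besides its two ring bonds. S3 carries two doubly bonded oxygens and keeps them as it leaves, so the second product is sulfur dioxide. C6 bears the trifluoromethyl group. C5 bears a methylene group that carries an acetoxy group, so the ester oxygen stands one carbon away from the ring. None of the bonds of that ester group changes in this step. In the diene, the trifluoromethyl group is still on C6 and the acetoxymethyl group is still on C5, the two inner carbons, while C1 and C2 are the methylene ends. And the two breaking bonds, do they have the same neighbours? They do not: C1-S3 has C6 with its trifluoromethyl group next door, and C2-S3 has C5 with its acetoxymethyl group.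

Counted from the minimum at the reactant end of the path, the energies are electronic, at B3LYP-D3(BJ)/def2-SVP in the gas phase; how far a bond has come is measured by the share made of its change in Wiberg bond order from end to end of the path. The step has a barrier of 22.6 kcal/mol and a reaction energy of +2.9 kcal/mol. The saddle point in numbers: C1-S3 2.41 Å (bond order 0.30) and C2-S3 2.23 Å (bond order 0.39). On the mean the two breaking bonds have come 55% of their way at the saddle point; the 408 steps of its class computed alike show a median of 54%, eight of ten between 50% and 58%: this step lies inside that span. Up to a reaction energy of +1.1 kcal/mol, their median, these steps make up the half with the lower reaction energies, with saddle points at a median of 54%; the other half at 55%: within a point of each other: in this class the two halves do not part; this step is of the half with the higher reaction energies. Three classes, computed alike and ordered by their median reaction energies, each with that median and, behind it, the median of how far the bonds have come at its saddle points: a 1,3-dipolar cycloaddition of a nitrile ylide to an alkene, 166 steps: -61.9 kcal/mol, 23%; a hetero-Diels-Alder reaction of a heterodiene with an alkene, 165 steps: -29.0 kcal/mol, 35%; this step's class, 408 steps: +1.1 kcal/mol, 54%. A next step of this step's class has 4 points to allow for around the class's median: eight of ten or more of its steps keep within that. On the same geometries the more reliable ωB97M-V/def2-TZVP gives this step a barrier of 36.5 kcal/mol and a reaction energy of +14.9 kcal/mol. At ωB97M-V/def2-TZVP the median reaction energy for this step's class would be about +14 kcal/mol in place of +1.1 kcal/mol. At ωB97M-V/def2-TZVP the median reaction energy for the 1,3-dipolar cycloaddition of a nitrile ylide to an alkene would be about -70 kcal/mol in place of -61.9 kcal/mol.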